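Take the step `CC(C)O[C:6]([N-:8][N+:3]#[C:1]C)=[C:7](C)[CH3:2]>>CC(C)O/[C:6](=[N:8]/[N:3]=[CH:1]/C)[C:7](C)=[CH2:2]`: which bonds change, where does its transition state lie, and how high is its barrier?

C2 is a methyl carbon on C7, and C7 carries another methyl group as well. C7 is double-bonded to C6, which bears the alkoxy group and N8. N8 carries the negative formal charge and is joined to N3, which carries the positive one. N3 is triple-bonded to C1, and C1 bears a methyl group. The step drawn here, read from left to right, is a [1,6] shift of hydrogen from a methyl group, cis to the dipole on the far carbon of the vinyl group, to the nitrile carbon of an N-vinyl nitrile imine, giving an azine. This shift is one of two rival steps of this nitrile imine, and this calculation does not show it to beat the other, ring closure to a 4H-pyrazole; with an alkoxy group on its inner carbon the product has an azine's skeleton, but strictly it is a hydrazonate ester.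

As drawn, H2 has to leave C2 and end up on C1: H2-C1 forms and H2-C2 breaks. In the same step, C2-C7 rises to a double bond, C7-C6 drops to a single bond and C6-N8 rises to a double bond. The product has a double bond between N3 and C1, and N3-N8 is drawn single on both sides.

By bond order is meant the Wiberg bond order in the IAO basis, by charge the IAO charge, at B3LYP-D3(BJ)/def2-SVP. Where does H2 stand between its two carbons at the saddle point, and has one of its two bonds come further than the other? H2 sits between C2 and C1, with H2-C1 at 1.45 Å and H2-C2 at 1.30 Å at the transition state. The ends of the path have H2-C2 measuring 1.11 Å at the reactant end of the path and H2-C1 measuring 1.11 Å at the product end of the path. The saddle point carries a bond order of 0.37 for H2-C1 at the transition state and a bond order of 0.56 for H2-C2. On the scale of the whole change, H2-C1 stands at 40% of its change in bond order, and H2-C2 stands at 41% of its change in bond order. H2-C2 and H2-C1 are about equally far along at the transition state. The two forming and breaking bonds have made 40% of their change in bond order on average at the transition state, and the transition state is central.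

What has happened along the chain of heavy atoms by then? The same structure has a bond order of 1.26 for C2-C7 at the transition state, a bond order of 1.39 for C7-C6 and a bond order of 1.30 for C6-N8. Around N3 stand a bond order of 1.30 for N3-N8 and a bond order of 2.01 for N3-C1.

What charge does H2 carry on its way across? The calculation has a charge of 0.12 e on H2 at the reactant end of the path beside a charge of 0.11 e on H2 at the transition state.

Does anything interrupt the path between the two ends? The path has a single stage.

How high is the pass, and where does the step end? Unless the sentence names something else, read every energy as electronic energy at ωB97M-V/def2-TZVP on geometries from B3LYP-D3(BJ)/def2-SVP in the gas phase and every barrier as measured from the minimum at the reactant end of the path. The calculation gives a barrier of 20.5 kcal/mol at ωB97M-V/def2-TZVP//B3LYP-D3(BJ)/def2-SVP in the gas phase, in electronic energy, above the minimum at the reactant end of the path. The step ends with a -36.8 kcal/mol reaction energy at ωB97M-V/def2-TZVP//B3LYP-D3(BJ)/def2-SVP in the gas phase, in electronic energy, between the minima at the two ends of the path.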